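Bonds to make and break here, labels as in `[H]/N=[C:6]1/C[CH:5]1[O:4][C:1](=O)O>>[H]/N=[C:6](/C[CH:5]=[O:4])[C:1](=O)O`: C1-C6 forms, C6-C5 and C1-O4 break, and C5-O4 rises to a double bond. A carbon-carbon bond forms, a carbon-carbon bond breaks, a carbon-oxygen bond breaks and a carbon-oxygen single bond becomes a double bond: this step and the other members of its class, steps that start from one molecule, taken from two public data sets and computed anew, share this pattern of bonds. Of a structure only the changing bonds, and which of them have an atom in common, decide on membership; 10 non-hydrogen atoms is the largest member's size. Note to self on the drawing: the reactant is built on a three-membered carbon ring made of C6, C5 and an unlabelled methylene carbon. C6 is the ring carbon with the exocyclic imine, a double bond to a nitrogen that carries one hydrogen. C5 is the ring's methine carbon, with one hydrogen and with O4 as its substituent. O4 links C5 to C1, and C1 is the carbon of a carbonate half ester: it bears a carbonyl oxygen, a hydroxyl group and O4. At the saddle point, the reacting atoms C1, C6, C5 and O4 form a ring of four atoms. The product is an open chain: the new bond puts a carboxylic acid on the imine carbon C6, and C5 now bears O4 as an aldehyde, at the end of the methylene link to C6. The geometries come from B3LYP-D3(BJ)/def2-SVP; the barriers, electronic energies in the gas phase, count from the minimum at the reactant end of the path. This step's barrier reads 73.9 kcal/mol at M06-2X/def2-TZVP and 72.2 kcal/mol at ωB97M-V/def2-TZVP, a move by -1.7 kcal/mol. The class's own record, 107 steps computed alike: a median move of -1.2 kcal/mol, eight of ten from -2.2 kcal/mol to 0.0 kcal/mol: this step lies inside that span. The barrier at ωB97M-V/def2-TZVP of a next step computed alike is estimated by its barrier at M06-2X/def2-TZVP with the class's median added, give or take 1.2 kcal/mol: it held in eight of ten or more of these steps. Taken as it is, this step's barrier at M06-2X/def2-TZVP misses the one at ωB97M-V/def2-TZVP by 1.7 kcal/mol; the sum with the median, 72.7 kcal/mol, is 0.5 kcal/mol off, within the allowance. This step belongs to the 107 steps counted.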